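`N=[C:9]=[CH:5]/[N:6]=[N:2]/O`

The bonds change in a ring of four reacting atoms at the saddle point: N2, N6, C5 and C9. In the open chain `N=[C:9]=[CH:5]/[N:6]=[N:2]/O` three links of that ring are already in place, N2-N6, C5-N6 and C5-C9. N2 carries the hydroxyl group, and C9 is the central carbon of the cumulated end, which also bears the terminal imine nitrogen.

What has to happen for the chain to close? N2-C9 forms, and that is the only new bond of the step. Around it the drawn bonds are redistributed: C5-C9 drops to a single bond, C5-N6 rises to a double bond, and N2-N6 drops to a single bond. The outcome is `[H]/N=[C:9]1/[N:2](O)[N:6]=[CH:5]1`, a four-membered heterocycle with the imine group outside the cycle on C9 and the hydroxyl group still on N2.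

How high is the climb to that closure, and where does the closed molecule lie against the open one? One convention comes ahead of any energy: unless something else is named, an energy here is an electronic energy at B3LYP-D3(BJ)/def2-SVP in the gas phase, and a barrier is counted from the minimum at the reactant end of the path. At the level of the geometries themselves, the closure has a barrier in electronic energy above the minimum at the reactant end of the path at B3LYP-D3(BJ)/def2-SVP in the gas phase that comes to 28.7 kcal/mol. For the two ends of the path the calculation finds a 14.7 kcal/mol reaction energy in electronic energy between the minima at the two ends of the path at B3LYP-D3(BJ)/def2-SVP in the gas phase.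

What do the other levels give as single points on these same optimised structures? The opening entry is the one whose name differs from the geometry's own by the dispersion term alone. It yields a barrier in electronic energy above the minimum at the reactant end of the path at B3LYP/def2-SVP//B3LYP-D3(BJ)/def2-SVP in the gas phase that comes to 29.1 kcal/mol, beside a 15.2 kcal/mol reaction energy in electronic energy between the minima at the two ends of the path at B3LYP/def2-SVP//B3LYP-D3(BJ)/def2-SVP in the gas phase. As for the shift, in electronic energy in the gas phase, the change from B3LYP-D3(BJ)/def2-SVP to B3LYP/def2-SVP//B3LYP-D3(BJ)/def2-SVP moves the barrier, counted from the minimum at the reactant end of the path, by 0.3 kcal/mol, which counts as about the same.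

What comes out with another functional and the triple-zeta basis set? The computed result is a barrier in electronic energy above the minimum at the reactant end of the path at M06-2X/def2-TZVP//B3LYP-D3(BJ)/def2-SVP in the gas phase that comes to 31.0 kcal/mol. The ends of the path are separated by a 12.2 kcal/mol reaction energy in electronic energy between the minima at the two ends of the path at M06-2X/def2-TZVP//B3LYP-D3(BJ)/def2-SVP in the gas phase. Against the geometry's own level, in electronic energy in the gas phase, the change from B3LYP-D3(BJ)/def2-SVP to M06-2X/def2-TZVP//B3LYP-D3(BJ)/def2-SVP raises the barrier, counted from the minimum at the reactant end of the path, by 2.3 kcal/mol.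

One level remains, with that same triple-zeta basis set. Here the ring closure shows a barrier in electronic energy above the minimum at the reactant end of the path at ωB97M-V/def2-TZVP//B3LYP-D3(BJ)/def2-SVP in the gas phase that comes to 29.4 kcal/mol, and the product side has a 10.3 kcal/mol reaction energy in electronic energy between the minima at the two ends of the path at ωB97M-V/def2-TZVP//B3LYP-D3(BJ)/def2-SVP in the gas phase. In electronic energy in the gas phase, the change from B3LYP-D3(BJ)/def2-SVP to ωB97M-V/def2-TZVP//B3LYP-D3(BJ)/def2-SVP moves the barrier, counted from the minimum at the reactant end of the path, by 0.7 kcal/mol, which counts as about the same.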